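Student: In `C=CN(O)C(C)=O`, how does one hydrogen get from the vinyl carbon to the acetyl carbon, and what does the molecule look like on the way?

Tutor: Let us begin with what the drawing tells us. With labels the reactant is `C=[CH:5][N:7](O)[C:9](C)=O`. The nitrogen N7 carries three groups: a hydroxyl group, an acetyl group joined through its carbonyl carbon C9, and a vinyl group joined through C5. C5 is doubly bonded to a terminal methylene carbon and bears the hydrogen H5. C9 holds a methyl group and the carbonyl oxygen. The products are `C[CH:9]=O` and `C=[C:5]=[N:7]O`. In the aldehyde, C9 has kept its methyl group and its oxygen and now carries the former H5. In the other fragment, C5 stands between two double bonds, one to the methylene carbon and one to N7, and the hydroxyl group is still on N7.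

Comparing the two sides gives the list of changes. C9-H5 forms. C5-H5 breaks. N7-C9 breaks. N7-C5 rises to a double bond. The four atoms H5, C5, N7 and C9 are the only ones involved, and at the transition state the reacting atoms form a ring of four atoms.

That leaves questions which the drawing cannot settle. Where do the atoms stand at different places along the path, and what is the energy there? Does the cleavage of the amide bond go along with the arrival of the hydrogen at C9, or are these separate events? Where on the path does the transition state lie? How high is the barrier?

Two conventions come before any number. For the energies, barriers are counted from the minimum at the reactant end of the path; unless something else is named they are given in electronic energy, in the gas phase, at B3LYP-D3(BJ)/def2-SVP. For the bonds, the bond orders are of Wiberg's kind, in the IAO basis.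

Now walk from the reactant end. At the opening stop, look at the distance from H5 to C9, and at the two bonds that are to be given up: 25% into the stretch of the path in which the bonds change, the electronic energy at B3LYP-D3(BJ)/def2-SVP in the gas phase stands at 25.4 kcal/mol above the minimum at the reactant end of the path; C9-H5 is 2.15 Å long (bond order 0.01), C5-H5 is 1.10 Å long (0.93), N7-C9 is 1.44 Å long (0.97).

Next, ask about the pairing of the bond to nitrogen with the new bond to hydrogen, both of which sit on C9. In the calculation, along the path N7-C9 and C9-H5 change together. As for the shape of the whole event, along the path the bonds change in one stage.

Then the top of the path. On its location, the transition state lies at 77% of the stretch of the path in which the bonds change. The optimised saddle point corresponds to a barrier in electronic energy above the minimum at the reactant end of the path at B3LYP-D3(BJ)/def2-SVP in the gas phase that comes to 97.3 kcal/mol. A single-point energy on the same geometries yields a barrier in electronic energy above the minimum at the reactant end of the path at ωB97M-V/def2-TZVP//B3LYP-D3(BJ)/def2-SVP in the gas phase that comes to 96.7 kcal/mol.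

Finally, go on beyond the saddle point toward the product end. Look again at the same three contacts, and ask which partner now holds H5 and how much is left between N7 and C9: 97% into the stretch of the path in which the bonds change, the electronic energy at B3LYP-D3(BJ)/def2-SVP in the gas phase stands at 71.6 kcal/mol above the minimum at the reactant end of the path; C9-H5 is 1.13 Å long (bond order 0.86), C5-H5 is 2.04 Å long (0.02), N7-C9 is 2.13 Å long (0.14).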